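`Cl[C:1]([CH:6]=[C:9]=[O:10])=[O:3].C[Si](C)(C)[C:7]#[CH:2]`

Question: what does exchanging the group on C7 of the alkyne do to the barrier of this ring closure, and what differs between the two transition states?

On the alkyne, C7 carries the trimethylsilyl group in one member and the ethoxy group in the other, while C2 carries a hydrogen; on the ketene, C1 carries chlorine and O3, and C6 links C1 to C9, which carries O10. As drawn, the trimethylsilyl member is `Cl[C:1]([CH:6]=[C:9]=[O:10])=[O:3].C[Si](C)(C)[C:7]#[CH:2]>>C[Si](C)(C)[c:7]1[o:3][c:1](Cl)[cH:6][c:9](=[O:10])[cH:2]1`, and the ethoxy member takes the alkyne `[CH:2]#[C:7]OCC` in its place. Two bonds form, O3-C7 and C9-C2. The product `C[Si](C)(C)[c:7]1[cH:2][c:9](=[O:10])[cH:6][c:1](Cl)[o:3]1` holds a six-membered ring. The varied group sits directly on C7, an atom that gains a bond.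

From the structures the forecaster reasoned that C2 should attack the ketene carbon C9 and that positive charge should gather on C7. It reasoned that the ethoxy oxygen would push electron density to C2 and would stabilize the charge on C7. The forecaster judged that the trimethylsilyl group would be only a weak donor and would give C7 no such support. The forecaster expected the ethoxy member to have the lower barrier, and it also expected a definite size for the gap.

Energies are given in electronic energy at ωB97M-V/def2-TZVP//B3LYP-D3(BJ)/def2-SVP in the gas phase, unless something else is named, and a barrier is counted from the separated molecules. The blind forecast that the ethoxy member would have the lower barrier holds: the barrier in electronic energy above the separated molecules at ωB97M-V/def2-TZVP//B3LYP-D3(BJ)/def2-SVP in the gas phase for the ethoxy member, 6.8 kcal/mol, is lower than that for the trimethylsilyl member, 20.4 kcal/mol. In the calculation, the barrier in electronic energy above the separated molecules at ωB97M-V/def2-TZVP//B3LYP-D3(BJ)/def2-SVP in the gas phase of the ethoxy member lies 13.6 kcal/mol below that of the trimethylsilyl member. The blind forecast of 8.0 kcal/mol for the gap by which the ethoxy member would lie below the other, both barriers taken in electronic energy above the separated molecules at ωB97M-V/def2-TZVP//B3LYP-D3(BJ)/def2-SVP in the gas phase, came out 5.6 kcal/mol too small.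

Now the transition states, beginning with O3-C7, the bond at the carbon that carries the varied group. The charges are IAO charges and the bond orders are of Wiberg's kind, in the IAO basis, at B3LYP-D3(BJ)/def2-SVP. The share of its change in bond order that O3-C7 has made at the transition state of the ethoxy member, 1%, is smaller than that at the transition state of the trimethylsilyl member, 9%. At C9-C2, the other new bond, the share of its change in bond order that C9-C2 has made at the transition state of the ethoxy member, 22%, is smaller than that at the transition state of the trimethylsilyl member, 45%. Within each member, at the transition state of the trimethylsilyl member, O3-C7 is less advanced than C9-C2, and at the transition state of the ethoxy member, C9-C2 is further along than O3-C7. On the position along the path, the transition state is early in both members.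

At the end of the step, the reaction energy in electronic energy between the separate, relaxed molecules of the two sides at ωB97M-V/def2-TZVP//B3LYP-D3(BJ)/def2-SVP in the gas phase for the ethoxy member, -59.4 kcal/mol, is lower than that for the trimethylsilyl member, -39.3 kcal/mol. For a second look at the two barriers, the barrier in electronic energy above the separated molecules at B3LYP-D3(BJ)/def2-SVP in the gas phase for the ethoxy member, 0.9 kcal/mol, is lower than that for the trimethylsilyl member, 11.7 kcal/mol.

Now the charges on the reacting atoms, beginning at C7, the carbon that carries the varied group. The charge on C7 at the transition state of the ethoxy member, 0.26 e, is more positive than that at the transition state of the trimethylsilyl member, -0.13 e. At the oxygen of the new ring bond, the charge on O3 at the transition state of the trimethylsilyl member, -0.42 e, and that at the transition state of the ethoxy member, -0.42 e, are about the same. At the ketene carbon, the charge on C9 at the transition state of the ethoxy member, 0.45 e, is more positive than that at the transition state of the trimethylsilyl member, 0.41 e. At the remaining alkyne carbon, the charge on C2 at the transition state of the ethoxy member, -0.33 e, is more negative than that at the transition state of the trimethylsilyl member, -0.21 e.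

Does the charge on C2 at the transition state go along with the barrier here?

In this pair the lower barrier in electronic energy above the separated molecules at ωB97M-V/def2-TZVP//B3LYP-D3(BJ)/def2-SVP in the gas phase goes with the more negative charge on C2 at the transition state.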